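`CO[C:9]1=[C:1](OC(C)=O)[CH2:6][C:7](=O)[O:3][CH2:5]1`

A methoxy group on C9, an acetoxy group on C1, a carbonyl oxygen on C7: that is what you can read off this drawing at the reacting atoms, `CO[C:9]1=[C:1](OC(C)=O)[CH2:6][C:7](=O)[O:3][CH2:5]1>>CO[C:9]([C:1](OC(C)=O)=[CH2:6])=[CH2:5].O=[C:7]=[O:3]`. The step drawn here, read from left to right, is a retro-hetero-Diels-Alder loss of carbon dioxide from a 3,6-dihydro-2-pyranone to a diene. What is the molecule on the left? It is a six-membered ring of five carbons and one oxygen, a cyclic ester. Walk round it with me. C9 carries the methoxy group and is doubly bonded to C1, which carries the acetoxy group. From C1 you step to the methylene carbon C6, then to the carbonyl carbon C7, then to the ring oxygen O3, then to the other methylene carbon C5, and from C5 back to C9. Which ring atoms bear hydrogen? Only C6 and C5, with two hydrogens each; C9, C1 and C7 bear none. The two methylene groups thus stand on either side of the ring double bond: C6 is bonded to C1, and C5 is bonded to C9. The acetoxy group is itself an ester group, joined to C1 through its oxygen, with a methyl group on its carbonyl carbon.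

What breaks? Two bonds do: C6-C7, a carbon-carbon bond, and C5-O3, a carbon-oxygen bond. Look where they stand: they are the two ring bonds on either side of C7-O3. No new bond joins two atoms here. What happens to the bonds that remain? C6-C1 rises to a double bond, C9-C5 rises to a double bond, and C1-C9 drops to a single bond. O3-C7 rises to a double bond, and C7 leaves with O3 and its carbonyl oxygen as carbon dioxide, `O=C=O`. What stays behind? The open chain `[CH2:5]=[C:9](OC)[C:1](=[CH2:6])OC(C)=O`, the diene, with its four carbons in the row C5, C9, C1, C6. C5 and C6 are its methylene ends. C9 bears the methoxy group and C1 the acetoxy group, as they did in the ring, and no bond of either group changes. Now count the carbons of the ring: it holds five, carbon dioxide takes one, and four stay in the diene.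

A bond's progress is the share made of its change in Wiberg bond order from end to end of the path; the energies, electronic, in the gas phase, at B3LYP-D3(BJ)/def2-SVP, count from the minimum at the reactant end of the path. This step's barrier is 38.7 kcal/mol and its reaction energy -7.6 kcal/mol. The saddle point in numbers: C6-C7 1.73 Å (bond order 0.67) and C5-O3 2.15 Å (bond order 0.31). The 409 steps of its class, computed alike, have a median of 53% for how far the two breaking bonds have come at the saddle point, and eight of ten lie between 50% and 56%; here it is 49% on the mean: this step lies at the lower edge of that span, within a point of its end. Cut in two at their median reaction energy, -0.4 kcal/mol, these steps stand so: the half with the lower reaction energies has its saddle points at a median of 53%, the other half at 54%: within a point of each other: in this class the two halves do not part; this step is of the half with the lower reaction energies. From class to class: of the 87 classes computed alike, the third whose median reaction energies are the most downhill (-107.9 kcal/mol to -31.5 kcal/mol) has its classes' saddle points at a median of 27%, the middle third 39%, the third at the uphill end (-9.5 kcal/mol to +39.7 kcal/mol) 51%; this step's class, at -0.4 kcal/mol, is of the last third; for related steps textbooks know this direction, the more downhill the earlier the saddle point, as the Hammond postulate. Over the steps of this step's class the bond in C6-C7's place is the further along at the saddle point in 0 of every 100, the one in C5-O3's place in 100; in 0 the two are level or no call can be made; in this step C5-O3 is the further along. A next step of this step's class has 3 points to allow for around the class's median: eight of ten or more of its steps keep within that.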